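`Clc1ccc([N:5]=[N+:7]=[N-:4])cc1.CO/[CH:8]=[CH:2]/C=O`

Five atoms make up the ring in which the bonds change: N5, N7 and N4 of the azide, and C8 and C2 of the alkene, in the step `Clc1ccc([N:5]=[N+:7]=[N-:4])cc1.CO/[CH:8]=[CH:2]/C=O>>CO[C@H:8]1[N:4]=[N:7][N:5](c2ccc(Cl)cc2)[C@@H:2]1C=O`. The step drawn here, read from left to right, is a 1,3-dipolar cycloaddition of an azide to an alkene. In the drawing N5 carries the chlorophenyl ring, C8 the methoxy group and C2 the aldehyde group. Two bonds form, N5-C2 and N4-C8, and the ring closes. Both C2-C8 and N5-N7 drop to a single bond.

The saddle point of this step is one structure. How many heights can it carry? Which kind of energy is meant when somebody quotes its barrier, and counted from what? Before any height can be quoted, the convention has to be named: unless something else is named, an energy here is an electronic energy at ωB97M-V/def2-TZVP on geometries from B3LYP-D3(BJ)/def2-SVP in the gas phase and a barrier is counted from the separated molecules. On that footing, the saddle point of this step has a barrier of 24.5 kcal/mol above the separated molecules, in electronic energy at ωB97M-V/def2-TZVP//B3LYP-D3(BJ)/def2-SVP in the gas phase.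

That figure is the bare one. What do the vibrations at their zero point do to it? The calculation reaches a barrier of 24.8 kcal/mol above the separated molecules, in electronic energy with zero-point energy at ωB97M-V/def2-TZVP//B3LYP-D3(BJ)/def2-SVP in the gas phase. The thermal terms have to be known next, and the step shows a barrier of 24.5 kcal/mol above the separated molecules, in enthalpy at ωB97M-V/def2-TZVP//B3LYP-D3(BJ)/def2-SVP in the gas phase. What remains of these figures once the count is a free energy? Here the step carries a barrier of 37.5 kcal/mol above the separated molecules, in free energy (harmonic, 1 atm) at ωB97M-V/def2-TZVP//B3LYP-D3(BJ)/def2-SVP in the gas phase. The low modes need a word of their own. What becomes of the figure when they are handled after Grimme? Next comes a barrier of 38.6 kcal/mol above the separated molecules, in free energy (low modes after Grimme, 1 atm) at ωB97M-V/def2-TZVP//B3LYP-D3(BJ)/def2-SVP in the gas phase.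

A free energy also needs its standard state. That state is the fixed concentration at which each dissolved species is counted, and a free energy refers to that concentration and to no other. On the other footing, the harmonic count gives a barrier of 35.6 kcal/mol above the separated molecules, in free energy (harmonic, 1 M) at ωB97M-V/def2-TZVP//B3LYP-D3(BJ)/def2-SVP in the gas phase. The count with the Grimme treatment gives a barrier of 36.7 kcal/mol above the separated molecules, in free energy (low modes after Grimme, 1 M) at ωB97M-V/def2-TZVP//B3LYP-D3(BJ)/def2-SVP in the gas phase.

All of these begin at the separated molecules. From where else can a count begin? The minimum at the reactant end of the path is the complex of the two partners, a starting point of its own. Counted from there, the saddle point has a barrier of 27.9 kcal/mol above the complex of the two partners, in electronic energy at ωB97M-V/def2-TZVP//B3LYP-D3(BJ)/def2-SVP in the gas phase. The free-energy count from the same minimum comes to a barrier of 31.0 kcal/mol above the complex of the two partners, in free energy (harmonic, 1 atm) at ωB97M-V/def2-TZVP//B3LYP-D3(BJ)/def2-SVP in the gas phase.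

How far apart do the two zeros lie in the method that supplied the geometries? Here counted from the complex of the two partners the barrier in electronic energy at B3LYP-D3(BJ)/def2-SVP in the gas phase is 5.3 kcal/mol higher than counted from the separated molecules. Keep basis-set superposition in mind: with a double-zeta basis, partners that sit close use each other's basis functions, so the complex and the saddle point both come out a few kcal/mol too low relative to the separated molecules.

Where does the step lead? The ring closes with a reaction energy that comes to -11.5 kcal/mol between the minima at the two ends of the path, in electronic energy at B3LYP-D3(BJ)/def2-SVP in the gas phase. The step ends with a reaction energy that comes to -18.1 kcal/mol between the minima at the two ends of the path, in electronic energy at ωB97M-V/def2-TZVP//B3LYP-D3(BJ)/def2-SVP in the gas phase.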